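How far along its path does the saddle point lie in `C1CC1[C@H:8]1[CH:1]=[CH:2][CH2:7][N:9]=[N:3]1>>C1CC1/[CH:8]=[CH:1]\[CH:2]=[CH2:7].[N:3]#[N:9]`, and where does that stand among steps of its kind?

Two bonds have to break, C8-N3 and C7-N9, and four bonds between atoms already joined change their order. The step drawn here, read from left to right, is a retro-Diels-Alder loss of dinitrogen from a 3,6-dihydropyridazine to a diene.

Start with the reactant, `[CH:2]1=[CH:1][C@H:8](C2CC2)[N:3]=[N:9][CH2:7]1`, a six-membered ring of four carbons and two nitrogens. Walk round it: C8 is bonded to C1, C1 is doubly bonded to C2, C2 is bonded to C7, C7 is bonded to N9, N9 is doubly bonded to N3, and N3 is bonded to C8, which closes the ring. The two nitrogens are neighbours, and each of them has one ring carbon as its partner: N3 has C8 and N9 has C7. They carry no hydrogen and no group.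

Now let the ring come apart. C8-N3 breaks and C7-N9 breaks, so the ring opens in two places and the pair N3 and N9 leaves as `[N:3]#[N:9]`. N9-N3 rises to a triple bond. The four carbons stay joined as a chain, `[CH2:7]=[CH:2]/[CH:1]=[CH:8]\C1CC1`. In that chain C8-C1 rises to a double bond, C2-C7 rises to a double bond, and C1-C2 drops to a single bond. One molecule stands to the left of the arrow and two stand to the right.

Next, look at what the reacting carbons bear. C8 carries one hydrogen and a cyclopropyl group, a three-membered carbon ring attached through a single bond. C8 is a stereocentre as drawn, and in the diene it is an alkene carbon with that same group and one hydrogen, so the stereocentre is gone. The product is drawn with the cyclopropyl group and C2 on the same side of the C8-C1 double bond. C7 is a ring methylene carrying two hydrogens and no group, and it ends as the methylene end of the diene. C1 and C2 each carry one hydrogen on both sides of the arrow. So the two carbons that lose nitrogen differ as drawn: C8 bears the cyclopropyl group and C7 bears hydrogens alone. The two bonds to follow along the path are C8-N3 and C7-N9.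

Counted from the minimum at the reactant end of the path, the energies are electronic, at B3LYP-D3(BJ)/def2-SVP in the gas phase; how far a bond has come is measured by the share made of its change in Wiberg bond order from end to end of the path. This step's barrier is 10.9 kcal/mol and its reaction energy -34.1 kcal/mol. The saddle point in numbers: C8-N3 1.86 Å (bond order 0.56) and C7-N9 1.83 Å (bond order 0.59). There the two breaking bonds have come 40% of their way on the mean; in its class, 274 steps computed alike, the median is 38% and eight of ten lie between 35% and 41%: this step lies at the upper edge of that span, within a point of its end. Cut in two at their median reaction energy, -31.5 kcal/mol, these steps stand so: the more downhill half has its saddle points at a median of 38%, the other half at 39%: within a point of each other: in this class the two halves do not part; this step is of the more downhill half. Three classes, computed alike and ordered by their median reaction energies, each with that median and, behind it, the median of how far the bonds have come at its saddle points: this step's class, 274 steps: -31.5 kcal/mol, 38%; a 1,3-dipolar cycloaddition of an azimine to an alkene, 45 steps: -26.9 kcal/mol, 39%; an azide-tetrazole ring closure, 382 steps: +0.9 kcal/mol, 36%. Within 3 points of the median of this step's class: there lie eight of ten or more of its steps, and so much a next step of the class has to allow for. At the more reliable ωB97M-V/def2-TZVP the median reaction energy for the azide-tetrazole ring closure would be about -5 kcal/mol in place of +0.9 kcal/mol, so over half of the steps counted for it are downhill, not uphill.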